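In `Brc1ccc([C:7]([CH:4]=[CH2:2])=[N+:8]=[N-:6])cc1>>Brc1ccc([C:7]2=[CH:4][CH2:2][N:6]=[N:8]2)cc1`, the bond that has to be made is C2-N6, and no bond has to be broken outright; C2-C4 and C7-N8 drop to single bonds and C4-C7 rises to a double bond. The step drawn here, read from left to right, is a 1,5-electrocyclisation of a vinyldiazo compound to a 3H-pyrazole. The reactant `[CH2:2]=[CH:4][C:7](=[N+:8]=[N-:6])c1ccc(Br)cc1` is an open chain of five reacting atoms, C2, C4, C7, N8 and N6, attached to one benzene ring. C2 is a terminal methylene carbon with two hydrogens, doubly bonded to C4. C4 bears a single hydrogen and is singly bonded to C7. C7 is the diazo carbon: it carries the para-bromophenyl group, the vinyl unit of C4 and C2, and a double bond to N8. N8 is the central nitrogen of the diazo group, drawn with a formal positive charge. N6 is its terminal nitrogen, drawn with a formal negative charge and bonded to N8 alone. The two ends of the chain, C2 and N6, are the atoms that have to meet. N8-N6 is drawn as a double bond on both sides of the arrow. The bromine stands para to C7 on the benzene ring, outside the reacting atoms, and that ring is drawn unchanged. No hydrogen changes its atom. The product `Brc1ccc([C:7]2=[CH:4][CH2:2][N:6]=[N:8]2)cc1` holds a new five-membered ring of C2, C4, C7, N8 and N6, closed by C2-N6; C2 now bears its two hydrogens and two ring bonds, C7 still bears the para-bromophenyl group, and the formal charges are gone. Counted from the reactant at its lowest located minimum: electronic energies, gas phase, geometries from B3LYP-D3(BJ)/def2-SVP throughout. 24.0 kcal/mol at B3LYP/def2-SVP, 23.7 kcal/mol at B3LYP-D3(BJ)/def2-SVP: this step's barrier moves by -0.3 kcal/mol between the two. Of its class 54 steps are computed alike: for them that move has a median of -0.3 kcal/mol, and eight of ten lie between -0.7 kcal/mol and -0.1 kcal/mol: this step lies inside that span. A small median move, -0.3 kcal/mol: what counts on a next step of this class computed alike is the allowance, 0.4 kcal/mol around the barrier at B3LYP/def2-SVP with the median added: it held in eight of ten or more of these steps. On this step itself 24.0 kcal/mol with the median added gives 23.7 kcal/mol, 0.0 kcal/mol from the 23.7 kcal/mol at B3LYP-D3(BJ)/def2-SVP: within that allowance; without the median added the miss is 0.3 kcal/mol; this step is one of the 54 steps counted.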